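The groups at the reacting atoms can be read off the drawn reaction: `C[c:9]1[cH:1][cH:7]c(=O)o[cH:8]1.c1ccc([C:5]#[CH:2])nc1>>C[C:9]1=[CH:1][C@H:7]2C(=O)O[C@@H:8]1[C:5](c1ccccn1)=[CH:2]2`. The step drawn here, read from left to right, is a Diels-Alder reaction of a 2-pyrone with an alkyne. The pyrone is a six-membered ring of five carbons and one oxygen, with a carbonyl group on the carbon bonded to that ring oxygen. Four of its ring carbons take part. C7 is bonded directly to the carbonyl carbon and carries one hydrogen. C8 is bonded directly to the ring oxygen and also carries one hydrogen. C1 carries a hydrogen as well, and C9 carries the methyl group; C9 is bonded to C8 on one side and to C1 on the other, and C1 is in turn bonded to C7. The two ends of this four-carbon chain, C7 and C8, are the atoms that meet the alkyne. The alkyne is terminal. C2 carries its hydrogen, and C5 carries a pyridine ring, attached through the ring carbon adjacent to the pyridine nitrogen.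

Two bonds form: C7-C2 and C8-C5. The new bond at C7 joins the carbon beside the carbonyl group to the hydrogen-bearing alkyne carbon, and the new bond at C8 joins the carbon beside the ring oxygen to the carbon that holds the pyridine ring. Within the pyrone, C7-C1 and C9-C8 each drop to a single bond, and C1-C9 rises to a double bond. The C2-C5 triple bond becomes a double bond. The product is a bridged bicyclic lactone: a new six-membered carbocycle of C7, C1, C9, C8, C5 and C2, spanned between the bridgeheads C7 and C8 by the ester group. On geometries from B3LYP-D3(BJ)/def2-SVP throughout: electronic energies in the gas phase, with barriers from the separated molecules. +4.9 kcal/mol: by so much this step's barrier moves from B3LYP-D3(BJ)/def2-SVP, 14.7 kcal/mol, to ωB97M-V/def2-TZVP, 19.6 kcal/mol. Eight of ten of the 30 steps of its class computed alike show a move between +4.1 kcal/mol and +7.1 kcal/mol, with a median of +4.7 kcal/mol: this step lies inside that span. A next step of this class computed alike: its barrier at B3LYP-D3(BJ)/def2-SVP plus the class's median, give or take 2.4 kcal/mol, is what to expect at ωB97M-V/def2-TZVP: it held in eight of ten or more of these steps. For this step the sum is 19.4 kcal/mol and the barrier at ωB97M-V/def2-TZVP 19.6 kcal/mol: 0.2 kcal/mol apart, within the allowance; without the median added the miss is 4.9 kcal/mol; this step is one of the 30 steps counted.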